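`[O:3]=[N+:1]([O-])[c:7]1ccc[cH:2][c:9]1-[c:6]1[c:8]2[cH:10]cccc2nc([n:4]1)N`

A: The bond C9-C6 is the part that moves. It ties a benzene ring, through C9, to a quinazoline, through C6, and the quinazoline carries an amino group on the carbon between its ring nitrogens. Every bond stays in place, and start and end are drawn alike: `[O:3]=[N+:1]([O-])[c:7]1ccc[cH:2][c:9]1-[c:6]1[c:8]2[cH:10]cccc2nc([n:4]1)N`.

B: Behind both geometries and energies stands the neural network potential OrbMol v2.

A: Which kind of motion are we following on that bond, then?

B: What happens here is a turn around the bond linking two aromatic rings, through the flat form.

A: Let me read the atoms first. C6 is bonded to N4 and C8, and C9 is bonded to C2 and C7. H10 sits on the ring carbon bonded to C8, and H2 sits on C2. Which groups flank the turning bond?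

B: Around C9-C6, C7 bears a nitro group, C2 bears a hydrogen, C8 belongs to a fused ring and N4 is bare.

A: When the two rings pass through one plane, which atoms end up facing each other?

B: In the flat form C7 lines up with N4, and C2 with C8. The passage with C7 facing C8 was not computed.

A: How far from that plane do the rings start, and how far do they get at the top of the path?

B: At the outset the twist of one ring against the other is about 65°, at the top 4°, at the finish about 65°. The torsion C7-C9-C6-C8 is 176° at the top.

A: How tight is the meeting on the nitro side, where the two nitrogens face each other?

B: At the top, where C7 meets N4, N1···N4 is down to 2.49 Å.

A: Does the nitro group stay still during the passage, or does it move with its ring?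

B: The group joined through C7-N1 turns as well.

A: And on the other side, with hydrogens on both rings pointing at each other?

B: Where C2 passes C8, the nearest approach is H2···H10 at 1.65 Å.

A: Do the angle at C6 and the turning bond itself give way at all?

B: The angle C9-C6-C8 passes from 121° through 129° at the top to 121°. C9-C6 moves from 1.49 Å through 1.51 Å at the top to 1.49 Å.

A: That leaves the energies. What does it cost to carry the rings over that top?

B: The zero is the starting minimum, in gas-phase electronic energy. The passage costs a 12.0 kcal/mol barrier. The barrier is that of one starting conformer.

A: And where does the finish stand against the outset, given the same drawing at both ends?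

B: End minus start is 0.0 kcal/mol, too little to call one the lower.

A: What reference stands behind the calculated energies?

B: The potential was built to copy ωB97M-V/def2-TZVPD.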